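What happens to the atoms when this sulfenate ester rearranges to the allene, and how high is the barrier?

Start with the ring of the reacting atoms at the transition state, which has five members, and read them off the reaction as drawn: `CC(=O)c1ccc([C:1]#[C:3][CH2:9][O:2][S:8]C)cc1>>CC(=O)c1ccc([C:1]([S@@:8](C)=[O:2])=[C:3]=[CH2:9])cc1`. Those five atoms are C1, C3, C9, O2 and S8.

Walk along the chain on the left side. The benzene ring carries an acetyl group, and para to it stands C1. C1 is joined to C3 by a triple bond. C3 is joined by a single bond to the methylene carbon C9, C9 holds O2, and O2 holds S8, which carries a methyl group. Four bonds therefore link C1 to S8, and a new bond between these two atoms closes the ring at the saddle point.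

Now look at the right side. S8 is bonded to C1, and O2 is bonded to S8 alone, by a double bond. C9 has become a terminal methylene, double-bonded to C3, and C3 is double-bonded to C1. So C1-S8 forms and C9-O2 breaks in the same step. The three carbons stay joined in one chain, and its triple bond and single bond are replaced by the two double bonds of the allene. Sulfur starts with two neighbours, O2 and the methyl carbon, and ends with three: O2, the methyl carbon and C1. The product is a sulfoxide, drawn with a defined configuration at S8. The benzene ring stays on C1, and the acetyl group is the same on both sides.

How high is the pass between these two structures?

No structure was relaxed in a solvent: each number there rests on single points at the gas-phase geometries and is set against the gas phase; energies are electronic, at B3LYP-D3(BJ)/def2-SVP, the barrier counted from the minimum at the reactant end of the path; 0.5 kcal/mol or less counts as about the same.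

For this rearrangement the calculation finds a barrier of 21.2 kcal/mol in the gas phase.

In the conductor-like model acetonitrile lowers the barrier by 0.2 kcal/mol and toluene lowers it by 0.1 kcal/mol: both count as about the same as in the gas phase.

In SMD acetonitrile raises the barrier by 0.2 kcal/mol and toluene raises it by 0.4 kcal/mol: both count as about the same as in the gas phase.

Which of the two continuum models is used, the conductor-like one or SMD, moves the barrier by no more than 0.5 kcal/mol for either solvent.

By charge is meant the IAO charge.

The labelled atoms are the alkyne carbons C1 and C3, the methylene carbon C9, the oxygen O2 and the sulfur S8; at them C1-S8 forms, C9-O2 breaks, C3-C9 and O2-S8 rise to double bonds, and C1-C3 goes from a triple bond to a double bond.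

Signs aside, the labelled atoms bear 0.72 e more charge at the transition state than at the reactant end of the path.

Take 100 steps computed alike whose labelled atoms bear over 0.10 e more charge, signs aside, at the transition state: acetonitrile in the conductor-like model lowers the barrier in 64 of them, leaves it about the same in 21 and raises it in 15; this step is among the 21 with about the same barrier; in SMD acetonitrile leaves this step's barrier about the same.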